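Let us start with what the forecaster could see, and what stayed hidden. It had the two drawn molecules, the product, the list of bonds that change, and the method. It had no geometry, no energy and no bond order. We put the same drawings on the board: partner A is `[CH2:1]=[CH:3]/[CH:5]=[CH:8]/Cl`, which bears C1, C3, C5 and C8, and partner B is `O=C1[CH:4]=[C:2](Cl)CCC1`, which bears C2 and C4. The whole step reads `Cl/[CH:8]=[CH:5]/[CH:3]=[CH2:1].O=C1CCC[C:2](Cl)=[CH:4]1>>O=C1CCC[C@:2]2(Cl)[C@H:8](Cl)[CH:5]=[CH:3][CH2:1][C@H:4]12`.

What the drawings alone tell us is this. Partner A is a chain of four carbons, C1, C3, C5 and C8, with a methylene end at C1 and a chlorine on C8. Partner B is a six-membered ring with a carbonyl group next to C4, and C2 bears the other chlorine. C1-C4 forms and C8-C2 forms, so a second six-membered ring is fused onto the one already drawn. Within the chain, C1-C3 drops to a single bond, C5-C8 drops to a single bond, and C3-C5 rises to a double bond. In partner B, C4-C2 drops to a single bond. In the product, C2 carries four substituents other than hydrogen.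

Now the forecast. The forecaster reasoned that C1 is an open methylene end and C4 a plain methine, so that these two carbons could come close. It therefore expected C1-C4 to be the more developed of the new bonds at the saddle point. The forecaster argued that C8 and C2 each carry a chlorine and that C2 is turning into a fully substituted carbon. It expected that end to be costly to bring together, and it expected C8-C2 to stay much longer. On the barrier, the forecaster thought that the carbonyl group should help. It also thought that the chlorinated termini should push the climb up again, and it expected a method of this kind to give a moderate value. On the position, the forecaster judged that the new bonds would be partly and unevenly made, and that the chain would be only partway to its new arrangement. It concluded that the transition state should be central between the two sides.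

We turn to the calculation, geometry first. The reacting atoms form a ring of six atoms at the saddle point, in the endo shape, and the path has a single stage. The optimised structure has C1-C4 at 2.15 Å at the transition state. On that distance, the forecast of 2.12 Å for C1-C4 was 0.03 Å too short, which counts as a hit. At the chlorinated end we find C8-C2 at 2.32 Å. The forecast of 2.50 Å for C8-C2 was 0.18 Å too long. The vibration that carries the system across has a single imaginary frequency of 520i cm-1, and within it C1-C4 makes up 47% of the stretching of the two forming bonds in the imaginary mode.

Next we ask what the climb costs. A word on conventions: barriers are counted from the separated molecules; unless something else is named they are given in electronic energy, in the gas phase, at B3LYP-D3(BJ)/def2-SVP. Bending the chain takes 22.0 kcal/mol of electronic energy to distort partner A into its transition-state shape at B3LYP-D3(BJ)/def2-SVP in the gas phase. The ring compound needs 15.5 kcal/mol of electronic energy to distort partner B into its transition-state shape at B3LYP-D3(BJ)/def2-SVP in the gas phase. Against these stands an electronic interaction energy of -21.6 kcal/mol between the two distorted partners at the transition state at B3LYP-D3(BJ)/def2-SVP in the gas phase. For the climb itself the calculation finds a 15.8 kcal/mol barrier in electronic energy above the separated molecules at B3LYP-D3(BJ)/def2-SVP in the gas phase. As to the height, the blind forecast of 19.0 kcal/mol for the barrier in electronic energy above the separated molecules at B3LYP-D3(BJ)/def2-SVP in the gas phase was 3.2 kcal/mol too high.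

What remains is where on the way from one side to the other this saddle point stands. We need one definition for that: by bond order is meant the Wiberg bond order in the IAO basis, by charge the IAO charge. The two new bonds show a C1-C4 bond order of 0.39 at the transition state and a C8-C2 bond order of 0.34. Inside the chain we read a C1-C3 bond order of 1.45, a C5-C8 bond order of 1.46 and a C3-C5 bond order of 1.40. Expressed as progress, the two forming bonds have made 37% of their change in bond order on average. Concerning the place of the transition state, the blind forecast that the transition state would be central does not hold: the saddle point is early. On the same geometries the more reliable ωB97M-V/def2-TZVP gives this step a barrier of 23.4 kcal/mol.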